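`[N-:9]=[N+:1]=[O:5].COC[CH:4]=[C:6](C)C>>COC[C@@H:4]1[O:5][N:1]=[N:9][C:6]1(C)C`

`[N-:9]=[N+:1]=[O:5].C[C:6](C)=[CH:4]C1CCC1>>C[C:6]1(C)[N:9]=[N:1][O:5][C@@H:4]1C1CCC1`

As drawn, from left to right, either reaction is a 1,3-dipolar cycloaddition of nitrous oxide to an alkene.

The single change between the two structures is the group on C4: the methoxymethyl member carries a methylene linked through oxygen to a methyl group, and the cyclobutyl member carries a four-membered carbon ring attached through one of its ring carbons. C4 is a reacting atom, so in each member the changed group sits directly on an atom that gains a bond. All else is common to both reactions. Nitrous oxide is an open chain of three atoms, N9, N1 and O5, drawn with a formal positive charge on N1 and a formal negative charge on N9. In each alkene, C4 and C6 share the double bond; C4 also bears one hydrogen, and C6 bears two methyl groups. Two bonds form, O5-C4 and N9-C6, and none breaks as drawn. C4-C6 drops to a single bond, and O5-N1 drops to a single bond. Each product is a five-membered ring of C4, O5, N1, N9 and C6, with a double bond between N1 and N9. The changed group stays on C4, and both methyl groups stay on C6.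

The energies in both media rest on the geometries optimised in the gas phase; electronic energy and the level B3LYP-D3(BJ)/def2-SVP apply to every barrier here; for either member a barrier is the height above the separated molecules; gaps of 1.0 kcal/mol or less are left uncalled.

In the gas phase the calculation gives 23.5 kcal/mol for the methoxymethyl member and 22.5 kcal/mol for the cyclobutyl member, a gap of 1.0 kcal/mol: too close to call.

In a conductor-like polarizable continuum model of acetonitrile the barrier is 23.9 kcal/mol for the methoxymethyl member and 22.3 kcal/mol for the cyclobutyl member; the gap is 1.6 kcal/mol, and the lower barrier is the cyclobutyl member's.

Set against the gas phase, the conductor-like model of acetonitrile moves the methoxymethyl member's barrier by +0.4 kcal/mol and the cyclobutyl member's by -0.2 kcal/mol; with its sign, as the cyclobutyl member's barrier less the methoxymethyl member's, the gap reads -1.0 kcal/mol and then -1.6 kcal/mol: a move of 0.6 kcal/mol.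

Taking the counted pairs of the class together, 245 pairs of 216 reactions, the sizes of the moves have these medians: 0.4 kcal/mol for a barrier, 0.5 kcal/mol for a gap; for eight of ten gaps the move is 1.0 kcal/mol or less; of the 136 pairs whose gap is called in the gas phase, the order in the conductor-like model of acetonitrile is the same in 122, the reverse in none and too close to call in 14; this pair is among those counted.

For a further pair of this class, take the gap in the gas phase as the estimate of the gap in the conductor-like model of acetonitrile, usually to within 1.0 kcal/mol; the barriers themselves move no further in this class: 0.4 kcal/mol in the median against 0.5 kcal/mol; these numbers leave aside how near the continuum model comes to the truth.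

This pair's own move of the gap, 0.6 kcal/mol, lies within the 1.0 kcal/mol that covers eight cases of ten; too close to call in the gas phase, the pair's order is called in the conductor-like model of acetonitrile: the cyclobutyl member has the lower barrier.

How often such an estimate holds was counted on some computed cases of the class; for further cases it may hold less often.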